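`C1COC(/[C:3](=[CH:2]\COC[CH:8]=[CH2:5])[CH:1]=[CH2:6])O1`

C3 carries a cyclic acetal group, a five-membered ring with two oxygens, and the vinyl unit C1-C6 as well. C3 is doubly bonded to C2, and C2 bears a chain of a methylene, an ether oxygen and a second methylene. That chain ends at C8, which is doubly bonded to the terminal carbon C5. The reaction as drawn is `C1COC(/[C:3](=[CH:2]\COC[CH:8]=[CH2:5])[CH:1]=[CH2:6])O1>>C1COC([C:3]2=[CH:1][CH2:6][CH2:5][C@H:8]3COC[C@H:2]32)O1`.

As drawn, from left to right, this step is an intramolecular Diels-Alder reaction.

Which bonds have to change? Two new bonds form, C2-C8 and C6-C5. C3-C1 rises to a double bond, while C2-C3, C1-C6 and C8-C5 each drops to a single bond.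

What should this cost, and what should it release? The forecaster reasoned that neither partner was activated, since the acetal group polarizes weakly and the alkene is plain. It thought the cost would be that of the cycloaddition itself plus turning the diene s-cis and folding the tether. The forecaster expected the short tether to keep the entropic penalty small. It reasoned that two pi bonds becoming two sigma bonds should run strongly downhill, and that the fused ether ring and the lost diene conjugation should give some of that back.

How high is the climb? The level is ωB97M-V/def2-TZVP//B3LYP-D3(BJ)/def2-SVP in the gas phase and the energies are given in electronic energy, unless something else is named; a barrier is counted from the reactant at its lowest located minimum. The calculation finds a barrier in electronic energy above the reactant at its lowest located minimum at ωB97M-V/def2-TZVP//B3LYP-D3(BJ)/def2-SVP in the gas phase that comes to 24.2 kcal/mol. The blind forecast of 27.0 kcal/mol for the barrier in electronic energy above the reactant at its lowest located minimum at ωB97M-V/def2-TZVP//B3LYP-D3(BJ)/def2-SVP in the gas phase came out 2.8 kcal/mol too high.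

What does the kind of energy do to that figure? Zero-point energy brings a barrier in electronic energy with zero-point energy above the reactant at its lowest located minimum at ωB97M-V/def2-TZVP//B3LYP-D3(BJ)/def2-SVP in the gas phase that comes to 24.6 kcal/mol. The enthalpy of activation is the heat content of the saddle point minus that of the reactant, with zero-point and thermal motion included. The next entry is a barrier in enthalpy above the reactant at its lowest located minimum at ωB97M-V/def2-TZVP//B3LYP-D3(BJ)/def2-SVP in the gas phase that comes to 23.4 kcal/mol. The calculation then reaches a barrier in free energy (harmonic, 1 atm) above the reactant at its lowest located minimum at ωB97M-V/def2-TZVP//B3LYP-D3(BJ)/def2-SVP in the gas phase that comes to 27.0 kcal/mol. A separate treatment of the low modes yields a barrier in free energy (low modes after Grimme, 1 atm) above the reactant at its lowest located minimum at ωB97M-V/def2-TZVP//B3LYP-D3(BJ)/def2-SVP in the gas phase that comes to 26.2 kcal/mol. The change of standard state gives a barrier in free energy (harmonic, 1 M) above the reactant at its lowest located minimum at ωB97M-V/def2-TZVP//B3LYP-D3(BJ)/def2-SVP in the gas phase that comes to 27.0 kcal/mol.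

What does the level do, on unchanged geometries? The barrier in electronic energy above the reactant at its lowest located minimum in the gas phase, always with the saddle point and the minima on both sides as optimised at B3LYP-D3(BJ)/def2-SVP, comes to 19.9 kcal/mol at B3LYP-D3(BJ)/def2-SVP, 24.8 kcal/mol at ωB97X-D/6-311+G(d,p), 23.5 kcal/mol at ωB97X-D/def2-SVP, 25.3 kcal/mol at ωB97X-D/def2-TZVP and 24.2 kcal/mol at ωB97M-V/def2-TZVP.

And a continuum around the molecule? For the first solvent, going from the gas phase to the SMD (solvation model based on density) continuum model of acetonitrile at B3LYP-D3(BJ)/def2-SVP, in electronic energy, moves the barrier, counted from the reactant at its lowest located minimum, by 0.1 kcal/mol, which counts as about the same. For the second, going from the gas phase to the SMD (solvation model based on density) continuum model of toluene at B3LYP-D3(BJ)/def2-SVP, in electronic energy, moves the barrier, counted from the reactant at its lowest located minimum, by 0.0 kcal/mol, which counts as about the same.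

Where does the step lead? The step has a -43.6 kcal/mol reaction energy in electronic energy between the minima at the two ends of the path at ωB97M-V/def2-TZVP//B3LYP-D3(BJ)/def2-SVP in the gas phase. The calculation adds a -44.5 kcal/mol reaction energy in electronic energy between the separate, relaxed molecules of the two sides at ωB97M-V/def2-TZVP//B3LYP-D3(BJ)/def2-SVP in the gas phase. The blind forecast of -33.0 kcal/mol for the reaction energy in electronic energy between the separate, relaxed molecules of the two sides at ωB97M-V/def2-TZVP//B3LYP-D3(BJ)/def2-SVP in the gas phase came out 11.5 kcal/mol too high.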